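`FC(F)(F)[C:5]#[N+:3][S-:4].C1C[C:2](=[O:1])C1`

A trifluoromethyl group sits on C5 of one molecule, and two ring methylene groups flank C2 of the other: `FC(F)(F)[C:5]#[N+:3][S-:4].C1C[C:2](=[O:1])C1>>FC(F)(F)[C:5]1=[N:3][S:4][C:2]2(CCC2)[O:1]1`. The step drawn here, read from left to right, is a 1,3-dipolar cycloaddition of a nitrile sulfide to a carbonyl group.

In `FC(F)(F)[C:5]#[N+:3][S-:4]` the chain runs from the trifluoromethyl carbon to C5, on to N3, and ends at S4. C5 and N3 share a triple bond. N3 carries the formal positive charge and S4 the formal negative one. C5 has only two neighbours, N3 and the trifluoromethyl carbon, and S4 is a terminal atom, bonded to N3 alone.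

The partner, `[O:1]=[C:2]1CCC1`, is cyclobutanone, a four-membered carbon ring with C2 as its carbonyl carbon. O1 is double-bonded to C2 and has no other neighbour. The other three ring atoms are methylene groups, and two of them are bonded directly to C2.

The two ends of the chain meet the two atoms of the carbonyl group. The carbon end takes the oxygen: C5-O1 forms. The sulfur end takes the carbonyl carbon: S4-C2 forms. Two bonds form, and no atom leaves either molecule. C5-N3 drops to a double bond, and O1-C2 drops to a single bond.

What is new in the product is a five-membered ring of C5, N3, S4, C2 and O1, with no formal charges on it. C5 still bears the trifluoromethyl group, and C2 is now the one atom shared by the new ring and the four-membered ring.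

In this class two molecules meet at the saddle point; level, geometries and harmonic frequencies: B3LYP-D3(BJ)/def2-SVP, gas phase; both barriers count from the separated molecules. Vibrations keep half a quantum each even at absolute zero: the zero-point energy; its change on the way to the saddle point goes into the barrier. A correction of +1.2 kcal/mol leads from 4.7 kcal/mol in electronic energy to 5.9 kcal/mol with zero-point energy. 42 reactions counted for the class: a median correction of +1.2 kcal/mol, four in five between +0.9 kcal/mol and +1.8 kcal/mol. What to try on a further reaction of the class: add 1.2 kcal/mol, allow a margin of 0.6 kcal/mol; at least four cases in five stayed inside that. For this reaction the sum is 5.9 kcal/mol, the computed barrier 5.9 kcal/mol: a gap of 0.0 kcal/mol, inside the margin.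

How often such an estimate holds was counted on some computed cases of the class; for further cases it may hold less often.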